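Bonds to make and break in `CO[c:1]1oc(=O)[cH:4][cH:6][cH:2]1.FC(F)(F)[C:9]#[CH:5]>>CO[C@:1]12OC(=O)[C@H:4]([CH:6]=[CH:2]1)[CH:5]=[C:9]2C(F)(F)F`: C4-C5 and C1-C9 are new on the product side, and no bond is gone outright. As drawn, from left to right, this step is a Diels-Alder reaction of a 2-pyrone with an alkyne. Reading the left side: `CO[c:1]1[cH:2][cH:6][cH:4]c(=O)o1` is a six-membered ring of five carbons and one oxygen, a cyclic ester, with its carbonyl carbon bound to the ring oxygen and to C4. Around the ring from C4 run C6, C2 and C1, and C1 is bound to the ring oxygen. Drawn with localised double bonds, the ring has one between C4 and C6 and one between C2 and C1. C1 carries a methoxy group and no hydrogen, while C4, C6 and C2 carry one hydrogen each. The partner `[CH:5]#[C:9]C(F)(F)F` is a terminal alkyne with a triple bond between C5 and C9: C5 carries one hydrogen and C9 carries a trifluoromethyl group. The product `CO[C@:1]12[CH:2]=[CH:6][C@H:4]([CH:5]=[C:9]1C(F)(F)F)C(=O)O2` is a bicyclic molecule with C1 and C4 as bridgeheads, linked by three bridges of two atoms each: C2 and C6, C9 and C5, and the ring oxygen with the carbonyl carbon. C4-C6 drops to a single bond, C2-C1 drops to a single bond, and C6-C2 rises to a double bond. C5-C9 is a double bond in the product. C1 holds four single bonds, to the methoxy oxygen, the ring oxygen, C2 and C9. C4 holds its hydrogen, the carbonyl carbon, C6 and C5. Each reaction energy is taken between the separate, relaxed molecules of the two sides; the comparison is of electronic energies in the gas phase; the two levels differ in how the energy is computed, not in the structures: the geometries are those of B3LYP-D3(BJ)/def2-SVP. For this step the calculation gives a reaction energy of -35.3 kcal/mol at M06-2X/def2-TZVP and of -40.0 kcal/mol at ωB97M-V/def2-TZVP, a shift of -4.7 kcal/mol. Among the 389 steps counted for this class, the shift has its median at -4.9 kcal/mol; -5.9 kcal/mol to -4.3 kcal/mol holds eight of ten; this step, one of those counted, lies inside that span. With a further step of this class in hand, the estimate of the reaction energy at ωB97M-V/def2-TZVP is the value at M06-2X/def2-TZVP less 4.9 kcal/mol, usually to within 1.0 kcal/mol (how far that span reaches from its median); that margin is on the change of level alone. This step by the rule: -35.3 kcal/mol less 4.9 kcal/mol comes to -40.2 kcal/mol; the calculation at ωB97M-V/def2-TZVP has -40.0 kcal/mol; the difference, 0.2 kcal/mol, is inside the margin.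

How often such an estimate holds was counted on some computed cases of the class; for further cases it may hold less often.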